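A: Look at what sits on the reacting atoms in `O=[S@:5](c1ccc(Cl)cc1)[O:1][CH2:8][C:2]#[CH:4]>>O=[S@@:5](c1ccc(Cl)cc1)([CH:4]=[C:2]=[CH2:8])=[O:1]`. S5 carries a chlorophenyl ring and a doubly bonded oxygen. Its other oxygen, O1, joins it to the methylene carbon C8. C8 sits next to C2, and C2 is triple-bonded to the terminal carbon C4, which bears one hydrogen.

B: What has to change in the bonds?

A: C4-S5 forms and C8-O1 breaks. C2-C8 rises to a double bond, and O1-S5 rises to a double bond as well. C4-C2 is drawn triple on the left and double on the right.

A: As drawn, from left to right, this step is a [2,3] rearrangement of a propargyl sulfinate to an allenyl sulfone.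

B: And the transition state?

A: At the saddle point the reacting atoms S5, O1, C8, C2 and C4 form a ring of five atoms. The saddle point and the minima on both sides were optimised at B3LYP-D3(BJ)/def2-SVP, and every other level is a single point on those geometries.

B: How high is the barrier at each level? How far do the numbers differ from one level to the next, and which way does each shift go?

A: The level is B3LYP-D3(BJ)/def2-SVP in the gas phase and the energies are given in electronic energy, unless something else is named; a barrier is counted from the reactant at its lowest located minimum. The geometry's own level has a 32.5 kcal/mol barrier in electronic energy above the reactant at its lowest located minimum at B3LYP-D3(BJ)/def2-SVP in the gas phase.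

B: And the single points, one basis set after another?

A: The first single point has a 33.8 kcal/mol barrier in electronic energy above the reactant at its lowest located minimum at M06-2X/6-31G(d)//B3LYP-D3(BJ)/def2-SVP in the gas phase. Next comes a 35.8 kcal/mol barrier in electronic energy above the reactant at its lowest located minimum at M06-2X/6-311+G(d,p)//B3LYP-D3(BJ)/def2-SVP in the gas phase. The last single point has a 28.2 kcal/mol barrier in electronic energy above the reactant at its lowest located minimum at ωB97M-V/def2-TZVP//B3LYP-D3(BJ)/def2-SVP in the gas phase.

B: What about the two ends of the step, taken in the same order?

A: The geometry's own level has a -1.9 kcal/mol reaction energy in electronic energy between the separate, relaxed molecules of the two sides at B3LYP-D3(BJ)/def2-SVP in the gas phase. The first single point has a -3.2 kcal/mol reaction energy in electronic energy between the separate, relaxed molecules of the two sides at M06-2X/6-31G(d)//B3LYP-D3(BJ)/def2-SVP in the gas phase. Next comes a -0.2 kcal/mol reaction energy in electronic energy between the separate, relaxed molecules of the two sides at M06-2X/6-311+G(d,p)//B3LYP-D3(BJ)/def2-SVP in the gas phase. The last single point has a -14.4 kcal/mol reaction energy in electronic energy between the separate, relaxed molecules of the two sides at ωB97M-V/def2-TZVP//B3LYP-D3(BJ)/def2-SVP in the gas phase.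

B: Now the barrier shifts against the geometry's own level. What does the first single point do?

A: Going from B3LYP-D3(BJ)/def2-SVP to M06-2X/6-31G(d)//B3LYP-D3(BJ)/def2-SVP, in electronic energy in the gas phase, raises the barrier, counted from the reactant at its lowest located minimum, by 1.3 kcal/mol.

B: And the second?

A: Going from B3LYP-D3(BJ)/def2-SVP to M06-2X/6-311+G(d,p)//B3LYP-D3(BJ)/def2-SVP, in electronic energy in the gas phase, raises the barrier, counted from the reactant at its lowest located minimum, by 3.3 kcal/mol.

B: And the last level?

A: Going from B3LYP-D3(BJ)/def2-SVP to ωB97M-V/def2-TZVP//B3LYP-D3(BJ)/def2-SVP, in electronic energy in the gas phase, lowers the barrier, counted from the reactant at its lowest located minimum, by 4.3 kcal/mol.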